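`COc1ccccc1[C:9]#[C:5][CH2:4][O:2][C:7](OC)=[CH2:3]>>COc1ccccc1[C:9]([CH2:3][C:7](OC)=[O:2])=[C:5]=[CH2:4]`

`CO[C:7](=[CH2:3])[O:2][CH2:4][C:5]#[C:9]C1CCCC1>>CO[C:7]([CH2:3][C:9](C1CCCC1)=[C:5]=[CH2:4])=[O:2]`

Read from left to right, both reactions drawn here are of one class: each is a propargyl Claisen-type [3,3]-sigmatropic rearrangement to an allene.

What stays the same in the 2-methoxyphenyl member and the cyclopentyl member: the whole chain that reacts. The terminal methylene carbon C3 is double-bonded to C7, and C7 carries a methoxy group and O2. O2 is bonded to the methylene carbon C4, C4 is bonded to C5, and C5 is triple-bonded to C9. The bond changes are the same in each reaction. One bond forms, C3-C9, and one breaks, O2-C4. The reacting atoms form a ring of six atoms at the transition state: C3, C7, O2, C4, C5 and C9. Around that ring, C7-O2 rises to a double bond, C3-C7 drops to a single bond, C4-C5 rises to a double bond, and C5-C9 drops to a double bond.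

The one thing that differs is the group on C9, directly on an atom that gains a bond. In the 2-methoxyphenyl member, C9 carries a benzene ring with a methoxy group on the ring carbon adjacent to the point of attachment. In the cyclopentyl member, C9 carries a saturated five-membered carbon ring, attached through one ring carbon.

Each product is an allene. C4 is now a terminal methylene, C5 the central carbon and C9 the substituted end. C9 holds its group and C3, and C3 is a methylene joined to C7, now the carbonyl carbon of a methyl ester with O2 as the carbonyl oxygen.

Both members' barriers are counted from the reactant at its lowest located minimum; no structure is optimised anew for either level: the geometries are those of B3LYP-D3(BJ)/def2-SVP; which barrier is the lower is said only for gaps over 1.0 kcal/mol; every barrier below is an electronic energy in the gas phase.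

The 2-methoxyphenyl member comes to a barrier of 28.8 kcal/mol at M06-2X/def2-TZVP, the cyclopentyl member to one of 27.7 kcal/mol, a gap of 1.1 kcal/mol with the cyclopentyl member as the lower.

The 2-methoxyphenyl member's barrier stands at 26.7 kcal/mol and the cyclopentyl member's at 26.3 kcal/mol at ωB97M-V/def2-TZVP; with 0.4 kcal/mol between the two, the barriers are too close to call.

The barriers move by -2.1 kcal/mol for the 2-methoxyphenyl member and by -1.4 kcal/mol for the cyclopentyl member between M06-2X/def2-TZVP and ωB97M-V/def2-TZVP; taken as the cyclopentyl member's barrier less the 2-methoxyphenyl member's, the gap is -1.1 kcal/mol at M06-2X/def2-TZVP and -0.4 kcal/mol at ωB97M-V/def2-TZVP, a move of 0.7 kcal/mol.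

Across 100 counted pairs of 73 reactions in this class, by size, the median move is 1.5 kcal/mol for a barrier and 0.2 kcal/mol for a gap, and eight gaps of ten move by 0.6 kcal/mol or less; the order that is called at M06-2X/def2-TZVP, in 78 pairs, stands at ωB97M-V/def2-TZVP in 74, is turned round in none and is too close to call in 4; the class's count takes in this pair too.

Turning to a further pair of the class, the gap at M06-2X/def2-TZVP stands for the gap at ωB97M-V/def2-TZVP, give or take 0.6 kcal/mol in eight cases of ten; a single barrier is another matter: its median move, 1.5 kcal/mol, is at least twice the gap's, 0.2 kcal/mol; what is counted is what the change of level does to a pair's gap, not the error of either level.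

Worked on this pair: a move of 0.7 kcal/mol, beyond the allowance of 0.6 kcal/mol; the pair's order, called at M06-2X/def2-TZVP, comes too close to call at ωB97M-V/def2-TZVP.

How often such an estimate holds was counted on some computed cases of the class; for further cases it may hold less often.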